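How do I read this step from its structures, before any number enters?

Take the drawing as it stands, `CC(=O)OC[C@:2]1([N+:3](=[O:8])[O-:9])CCCC[CH2:6]1>>CC(=O)OC[C:2]1=[CH:6]CCCC1.[N:3](=[O:8])[OH:9]`, and look at what sits on the reacting atoms.

As drawn, from left to right, this step is a five-centre loss of nitrous acid from a nitroalkane.

The reactant, `CC(=O)OC[C:2]1([N+:3](=[O:8])[O-:9])CCCC[CH2:6]1`, is built on a six-membered carbon ring. C2 is the ring carbon that bears two substituents, the nitro group through C2-N3 and a methylene carrying an acetate ester, and it has no hydrogen of its own. Its ring neighbour C6 is a methylene carbon, and H6 is one of its two hydrogens. Within the nitro group, N3 has a formal positive charge, O8 is double-bonded to it, and O9 is single-bonded to it and has a formal negative charge.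

On the product side stand two separate molecules. One is `CC(=O)OC[C:2]1=[CH:6]CCCC1`, a cyclohexene carrying the ester side chain on C2. The other is `[O:8]=[N:3][OH:9]`, nitrous acid, neutral as drawn, with N3 double-bonded to O8 and with O9 carrying the former H6. Two bonds are gone, C2-N3 and C6-H6; H6 passes to O9 in the new O9-H6 bond, and C2-C6 rises to a double bond.

Electronic energies in the gas phase are used throughout; a reaction energy is the difference between the separate, relaxed molecules of the two sides; one set of geometries, optimised at B3LYP-D3(BJ)/def2-SVP, serves both levels.

For this step the calculation gives a reaction energy of 26.8 kcal/mol at B3LYP-D3(BJ)/def2-SVP and of 21.6 kcal/mol at ωB97M-V/def2-TZVP; the shift is -5.2 kcal/mol.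

Among the 66 steps counted for this class, the shift has its median at -5.2 kcal/mol; -6.1 kcal/mol to -4.2 kcal/mol holds eight of ten; this step is among those counted and lies inside that span.

For a further step of this class, take 5.2 kcal/mol off the value at B3LYP-D3(BJ)/def2-SVP, and the result estimates that step's reaction energy at ωB97M-V/def2-TZVP; 1.0 kcal/mol is the margin (how far that span reaches from its median); the margin tells how well the one level can stand in for the other in this class, not how accurate either is.

Worked on this step, 26.8 kcal/mol less 5.2 kcal/mol makes 21.6 kcal/mol: the value at ωB97M-V/def2-TZVP, to the tenth.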